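`[Cl:2][C:1][Cl:4].C[C:9](C)=[CH:7]C(=O)C(F)(F)F`

C1-C9 and C1-C7 are the two bonds to make, and this is the drawing they come from: `[Cl:2][C:1][Cl:4].C[C:9](C)=[CH:7]C(=O)C(F)(F)F>>C[C:9]1(C)[C@@:1]([Cl:2])([Cl:4])[C@H:7]1C(=O)C(F)(F)F`. As drawn, from left to right, this step is an addition of a singlet carbene to an alkene (cyclopropanation). Left side, two molecules. One is `[Cl:2][C:1][Cl:4]`, dichlorocarbene: a lone carbon, C1, holding two chlorine atoms, Cl2 and Cl4, and no other partner. The other is `C[C:9](C)=[CH:7]C(=O)C(F)(F)F`, a ketone with a carbon-carbon double bond, C9 to C7, right next to its carbonyl group. C9 carries two methyl groups. C7 carries one hydrogen and the carbonyl carbon, and the far side of that carbonyl carbon has a trifluoromethyl group. Right side, one molecule: `CC1(C)[C@H](C(=O)C(F)(F)F)C1(Cl)Cl`, a cyclopropane with a trifluoroacetyl group on it. The product holds every atom of the two reactants. No atom leaves, and what disappears is the second bond between C9 and C7, so C9-C7 drops to a single bond. Partner count at the reacting atoms, worth keeping for later: C1 has two on the left and four on the right, while C9 and C7 have three each on the left and four each on the right.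
The energies are electronic, in the gas phase; a reaction energy is the difference between the separate, relaxed molecules of the two sides; one set of geometries, optimised at B3LYP-D3(BJ)/def2-SVP, serves both levels. This step's reaction energy reads -65.5 kcal/mol at B3LYP-D3(BJ)/def2-SVP and -55.8 kcal/mol at B3LYP-D3(BJ)/def2-TZVP: a shift of +9.7 kcal/mol. In this class, with 134 steps counted, the median shift is +9.4 kcal/mol and eight of ten fall between +8.7 kcal/mol and +10.1 kcal/mol; among those counted, this step lies inside that span. For a further step in this class, its reaction energy at B3LYP-D3(BJ)/def2-SVP plus 9.4 kcal/mol stands for the one at B3LYP-D3(BJ)/def2-TZVP; the margin is 0.7 kcal/mol, that span's farthest reach from its median; the margin tells how well the one level can stand in for the other in this class, not how accurate either is. On this step: -65.5 kcal/mol plus 9.4 kcal/mol gives -56.1 kcal/mol; the value computed at B3LYP-D3(BJ)/def2-TZVP is -55.8 kcal/mol; 0.3 kcal/mol apart, inside the margin.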